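Reading the left side of `C/[N:1]=[CH:8]/C[C:4](=O)[NH2:3]>>C[N:1]1[C:4](=O)C[C@H:8]1[NH2:3]`, N1 carries a methyl group and is double-bonded to C8, and C8 carries one hydrogen and a methylene group. That methylene group is bonded to C4, the carbonyl carbon of a primary amide, and N3 is the amide nitrogen with its two hydrogens. So one open-chain molecule holds an imine and a primary amide, with a single methylene carbon between C8 and C4. What is called its class here: steps of two public data sets, computed anew, whose bonds form, break and change in order between the same elements and in the same pattern as this one's.

The molecule has two nitrogens and two carbons that matter here, and the step swaps which nitrogen sits on which carbon. N3 starts on C4 and ends on C8: the N3-C8 bond forms and the C4-N3 bond breaks. N1 starts double-bonded to C8 and ends with a new bond to C4: the C4-N1 bond forms, and C8-N1 drops to a single bond. In the calculation, the reacting atoms N1, C8, N3 and C4 form a ring of four atoms at the saddle point. No hydrogen changes place as drawn: N3 keeps its two, and C8 keeps its one. The carbonyl oxygen stays on C4, the methyl group stays on N1, and the methylene carbon keeps its two neighbours, C4 and C8.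

New in the product is a four-membered ring made of N1, C4, the methylene carbon and C8. It is a lactam, with the methyl group on its nitrogen N1, and C8 now bears a free amino group, N3, and is drawn as a stereocentre.

Gas phase, electronic energies, barriers from the minimum at the reactant end of the path; the geometries come from B3LYP-D3(BJ)/def2-SVP. Between M06-2X/def2-TZVP and ωB97M-V/def2-TZVP this step's barrier moves by -1.5 kcal/mol: from 81.2 kcal/mol to 79.7 kcal/mol. In its class, 101 steps computed alike, the same change comes to -0.8 kcal/mol in the median and to between -1.9 kcal/mol and +0.4 kcal/mol in eight of ten: this step lies inside that span. Add the class's median to a barrier at M06-2X/def2-TZVP: in eight of ten or more of these steps the sum lay within 1.2 kcal/mol of the barrier at ωB97M-V/def2-TZVP; on a next step of the class allow for as much. On this step itself 81.2 kcal/mol with the median added gives 80.4 kcal/mol, 0.7 kcal/mol from the 79.7 kcal/mol at ωB97M-V/def2-TZVP: within that allowance; with nothing added the two barriers lie 1.5 kcal/mol apart; this step is one of the 101 steps counted.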